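Question: how high is the barrier of the step `CO[C:9](=[CH2:1])/[CH:6]=[CH:2]/CCC/[CH:5]=[CH:7]/F>>CO[C:9]1=[CH:6][C@@H:2]2CCC[C@H:5]2[C@H:7](F)[CH2:1]1` at each of three levels of theory, and how far apart do those numbers lie?

Answer: two bonds have to be made, C1-C7 and C2-C5. C1-C9, C6-C2 and C7-C5 each drop to a single bond, and C9-C6 rises to a double bond. A chain of three methylene groups already links C2 to C5, so C2-C5 closes a five-membered ring. C1-C7 closes a six-membered ring of C1, C9, C6, C2, C5 and C7, with the methoxy group on C9 and the fluorine on C7. The step drawn here, read from left to right, is an intramolecular Diels-Alder reaction.

The saddle point of this step has a trans ring fusion. It was optimised at B3LYP-D3(BJ)/def2-SVP, as were the minima on both sides, and each other level is a single point on those geometries. How high is the barrier at the geometry's own level? What do the two single points give for the same saddle point? And what becomes of the reaction energy?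

Energies are given in electronic energy at B3LYP-D3(BJ)/def2-SVP in the gas phase and a barrier is counted from the reactant at its lowest located minimum, unless something else is named. The step from the open chain faces a barrier that comes to 28.2 kcal/mol above the reactant at its lowest located minimum, in electronic energy at B3LYP-D3(BJ)/def2-SVP in the gas phase. The single point that changes the functional and keeps the basis set yields a barrier that comes to 26.0 kcal/mol above the reactant at its lowest located minimum, in electronic energy at PBE0-D3(BJ)/def2-SVP//B3LYP-D3(BJ)/def2-SVP in the gas phase. The single point that changes functional and basis set alike comes to a barrier that comes to 34.1 kcal/mol above the reactant at its lowest located minimum, in electronic energy at ωB97X-D/6-311+G(d,p)//B3LYP-D3(BJ)/def2-SVP in the gas phase.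

Now the reaction energies, taken in the same order. The closing of both rings comes with a -34.7 kcal/mol reaction energy between the reactant and the product, each at its lowest located minimum, in electronic energy at B3LYP-D3(BJ)/def2-SVP in the gas phase. The first single point yields a -44.9 kcal/mol reaction energy between the reactant and the product, each at its lowest located minimum, in electronic energy at PBE0-D3(BJ)/def2-SVP//B3LYP-D3(BJ)/def2-SVP in the gas phase. The second single point yields a -38.8 kcal/mol reaction energy between the reactant and the product, each at its lowest located minimum, in electronic energy at ωB97X-D/6-311+G(d,p)//B3LYP-D3(BJ)/def2-SVP in the gas phase.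

Each barrier can now be set against the geometry's own level, one single point after the other. Going from B3LYP-D3(BJ)/def2-SVP to PBE0-D3(BJ)/def2-SVP//B3LYP-D3(BJ)/def2-SVP, in electronic energy in the gas phase, lowers the barrier, counted from the reactant at its lowest located minimum, by 2.2 kcal/mol. For the second single point, going from B3LYP-D3(BJ)/def2-SVP to ωB97X-D/6-311+G(d,p)//B3LYP-D3(BJ)/def2-SVP, in electronic energy in the gas phase, raises the barrier, counted from the reactant at its lowest located minimum, by 5.9 kcal/mol.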